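`CC(C)[C:1]1([N+:3](C)(C)[O-:8])CC[CH2:9]1`

C1 is a quaternary ring carbon: it carries an isopropyl group and the nitrogen N3, and its two remaining bonds run to ring carbons, one of them C9. N3 bears a formal positive charge, two methyl groups and the oxygen O8, which bears a formal negative charge. C9 stands next to C1 and has two hydrogens, one of them H9. The carbon ring of the reactant has four members. The reaction as drawn is `CC(C)[C:1]1([N+:3](C)(C)[O-:8])CC[CH2:9]1>>CC(C)[C:1]1=[CH:9]CC1.C[N:3](C)[OH:8]`. As drawn, from left to right, this step is a Cope elimination. O8 takes up H9 as the H9-O8 bond forms. The H9-C9 and C1-N3 bonds break, and C9-C1 rises to a double bond inside the ring. The products are the ring alkene `CC(C)C1=CCC1` and the hydroxylamine `CN(C)O`.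

The forecaster reasoned that the ring would constrain the transfer of H9 to O8. It expected that constraint to elevate the barrier slightly within the typical range. Loss of the nitrogen group should relieve the quaternary C1, and the new trisubstituted double bond should add some stabilisation. A double bond inside the ring should cost energy, since its two carbons would prefer wider angles. The forecaster reasoned that these effects would partly cancel and that the step would be slightly exothermic in electronic energy.

How high is the climb? The setting, unless another is named: electronic energy, ωB97M-V/def2-TZVP//B3LYP-D3(BJ)/def2-SVP, the gas phase, with a barrier measured from the reactant at its lowest located minimum. The calculation gives a 27.9 kcal/mol barrier at ωB97M-V/def2-TZVP//B3LYP-D3(BJ)/def2-SVP in the gas phase, in electronic energy, above the reactant at its lowest located minimum. On the height of the climb, the blind forecast of 28.0 kcal/mol for the barrier in electronic energy above the reactant at its lowest located minimum at ωB97M-V/def2-TZVP//B3LYP-D3(BJ)/def2-SVP in the gas phase proved 0.1 kcal/mol too high, which counts as a hit.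

The path also has a starting point of its own, and from there the same saddle point has a 27.7 kcal/mol barrier at ωB97M-V/def2-TZVP//B3LYP-D3(BJ)/def2-SVP in the gas phase, in electronic energy, above the minimum at the reactant end of the path.

Other methods can be applied to the same fixed structures. Taking them in turn, level after level on the same structures (the saddle point and the minima on both sides, from B3LYP-D3(BJ)/def2-SVP), the barrier in electronic energy above the reactant at its lowest located minimum in the gas phase reads 17.9 kcal/mol at B3LYP-D3(BJ)/def2-SVP, 19.8 kcal/mol at B3LYP-D3(BJ)/def2-TZVP, 20.0 kcal/mol at PBE0-D3(BJ)/def2-SVP, 25.2 kcal/mol at ωB97X-D/def2-TZVP and 27.9 kcal/mol at ωB97M-V/def2-TZVP. Each can be set against the level of the geometries. For the larger basis, with B3LYP-D3(BJ)/def2-SVP as the reference, B3LYP-D3(BJ)/def2-TZVP//B3LYP-D3(BJ)/def2-SVP gives a barrier, counted from the reactant at its lowest located minimum, that is 1.9 kcal/mol higher, in electronic energy in the gas phase. For a change of functional, with B3LYP-D3(BJ)/def2-SVP as the reference, PBE0-D3(BJ)/def2-SVP//B3LYP-D3(BJ)/def2-SVP gives a barrier, counted from the reactant at its lowest located minimum, that is 2.1 kcal/mol higher, in electronic energy in the gas phase. The third comparison runs alike: with B3LYP-D3(BJ)/def2-SVP as the reference, ωB97X-D/def2-TZVP//B3LYP-D3(BJ)/def2-SVP gives a barrier, counted from the reactant at its lowest located minimum, that is 7.3 kcal/mol higher, in electronic energy in the gas phase.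

The step then reaches its products. The path shows a reaction energy of -3.7 kcal/mol at B3LYP-D3(BJ)/def2-SVP in the gas phase, in electronic energy, between the minima at the two ends of the path. It also shows a reaction energy of -0.4 kcal/mol at ωB97M-V/def2-TZVP//B3LYP-D3(BJ)/def2-SVP in the gas phase, in electronic energy, between the minima at the two ends of the path. The separated products give a reaction energy of 5.8 kcal/mol at ωB97M-V/def2-TZVP//B3LYP-D3(BJ)/def2-SVP in the gas phase, in electronic energy, between the separate, relaxed molecules of the two sides. The blind forecast of -4.0 kcal/mol for the reaction energy in electronic energy between the separate, relaxed molecules of the two sides at ωB97M-V/def2-TZVP//B3LYP-D3(BJ)/def2-SVP in the gas phase proved 9.8 kcal/mol too low.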